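Reading the groups off the drawing: a dimethoxyboryl group stands on a methylene carbon, and the next carbon along is a ketone carbonyl that carries a cyclobutyl group. The step as drawn: `CO[B:2](OC)[CH2:7][C:8](C1CCC1)=[O:6]>>CO[B:2](OC)[O:6][C:8](C1CCC1)=[CH2:7]`. As drawn, from left to right, this step is a 1,3-shift of boron from carbon to oxygen in an alpha-boryl ketone.

In the reactant, B2 has three bonds: two to methoxy oxygens and one to C7. C7 is the methylene carbon, with two hydrogens, and it links B2 to C8. C8 is the carbonyl carbon; its three neighbours are C7, O6 and a carbon of the cyclobutyl group. O6 is the carbonyl oxygen and is bonded to C8 alone. Read along the chain, the four atoms run B2, C7, C8, O6, with boron at one end and oxygen at the other. No atom carries a formal charge on either side, and both sides hold the same atoms, so the two molecules are isomers. The cyclobutyl group is a ring of four carbons, and it comes through untouched, as do both methoxy groups and the two hydrogens on the methylene carbon.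

Four bonds change. B2-O6 forms. B2-C7 breaks. C7-C8 rises to a double bond. C8-O6 drops to a single bond. The product has a new boron-oxygen bond and a new carbon-carbon double bond: B2 now bears three oxygens, O6 bridges B2 and C8, C7 is a methylene end, and C8 bears O6, the cyclobutyl group and the double bond to C7.

Barriers from the reactant at its lowest located minimum, in electronic energy, in the gas phase, on geometries optimised at B3LYP-D3(BJ)/def2-SVP. This step's barrier reads 28.2 kcal/mol at B3LYP/def2-SVP and 29.1 kcal/mol at B3LYP-D3(BJ)/def2-SVP, a move by +0.9 kcal/mol. Eight of ten of the 41 steps of its class computed alike show a move between +0.1 kcal/mol and +1.4 kcal/mol, with a median of +0.9 kcal/mol: this step lies inside that span. The barrier at B3LYP/def2-SVP with the class's median added came within 0.8 kcal/mol of the barrier at B3LYP-D3(BJ)/def2-SVP in eight of ten or more of these steps: allow for as much on a next step of the class. On this step itself 28.2 kcal/mol with the median added gives 29.1 kcal/mol, 0.0 kcal/mol from the 29.1 kcal/mol at B3LYP-D3(BJ)/def2-SVP: within that allowance; with nothing added the two barriers lie 0.9 kcal/mol apart; this step is itself among the 41 steps counted.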